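In `CC(=O)[C@H:2]([C:8]#[CH:9])[O:7][S:5]C>>CC(=O)[CH:2]=[C:8]=[CH:9][S@@:5](C)=[O:7]`, the bond to be made is C9-S5 and the bond to be broken is C2-O7. The step drawn here, read from left to right, is a [2,3]-sigmatropic rearrangement of a propargylic sulfenate to an allenyl sulfoxide. In the reactant, C2 is a stereocentre bearing one hydrogen, an acetyl group, the terminal alkyne C9-C8 and O7; O7 is joined to S5, which carries a methyl group. At the saddle point C2, C8, C9, S5 and O7 form a ring of five atoms, s-cis, with the oxygen of the acetyl carbonyl on the same side of its bond to C2 as the forming double bond C8-C2. C8-C2 rises to a double bond and C9-C8 drops from a triple to a double bond, giving an allene across C2, C8 and C9. O7-S5 rises to a double bond, and S5, now a stereocentre, bears O7, C9 and the methyl group. Counted from the reactant at its lowest located minimum: electronic energies, gas phase, geometries from B3LYP-D3(BJ)/def2-SVP throughout. From B3LYP-D3(BJ)/def2-SVP to ωB97M-V/def2-TZVP this step's barrier goes from 19.1 kcal/mol to 23.8 kcal/mol: by +4.7 kcal/mol. Computed alike, 138 steps of its class show a median move of +1.5 kcal/mol; eight of ten of those steps lie between -0.5 kcal/mol and +4.0 kcal/mol: this step lies over the upper end of that span. Here the allowance outweighs the class's median move, +1.5 kcal/mol; the class's median added to the barrier at B3LYP-D3(BJ)/def2-SVP estimates the barrier at ωB97M-V/def2-TZVP for a next step computed alike, 2.5 kcal/mol being the allowance: of the steps counted, eight of ten or more bear that out. This step's own barriers, 19.1 kcal/mol at B3LYP-D3(BJ)/def2-SVP and 23.8 kcal/mol at ωB97M-V/def2-TZVP, differ by 4.7 kcal/mol; the sum with the median is 20.6 kcal/mol, 3.2 kcal/mol the distance left: outside the allowance. This step does not belong to the 138 steps counted.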